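We stand at the reactant end of the path and write the whole change on the board: `FC(F)(F)c1ccc(/[CH:9]=[CH:1]/[CH2:6][N:7]=[N+:5]=[N-:2])cc1>>FC(F)(F)c1ccc([C@@H:9]([N:2]=[N+:5]=[N-:7])[CH:1]=[CH2:6])cc1`.

Take the left side. The aryl ring with its trifluoromethyl group sits on C9, C9 is double-bonded to C1, C1 is joined to the methylene carbon C6, and C6 carries the azide through N7. N5 is the central nitrogen of the azide and N2 its terminal one. Read as one chain, six atoms run N2, N5, N7, C6, C1, C9.

Now the right side. N2 is bonded to C9, C9 carries four different groups, and C6 is a methylene end doubly bonded to C1. Comparing the two drawings, we see that N2-C9 forms between the two ends of the chain and that N7-C6 breaks. C6-C1 rises to a double bond and C1-C9 drops to a single bond. N5 has a positive formal charge on both sides; the negative formal charge stands on N2 on the left and on N7 on the right.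

As drawn, from left to right, this step is a [3,3]-sigmatropic shift of an allylic azide (Winstein rearrangement).

We need two conventions for reading the path. What follows is electronic energy at B3LYP-D3(BJ)/def2-SVP in the gas phase wherever nothing else is named, with each barrier counted from the minimum at the reactant end of the path. Also, the bond orders are of Wiberg's kind, in the IAO basis.

We mark two pairs of atoms on the board, N2 with C9 and N7 with C6, and we keep them in view from here on. In the calculation, 2% into the stretch of the path in which the bonds change, the electronic energy at B3LYP-D3(BJ)/def2-SVP in the gas phase stands at 9.4 kcal/mol above the minimum at the reactant end of the path; N2-C9 is 2.63 Å long (bond order 0.04), N7-C6 is 1.54 Å long (0.87).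

Where on this path does the transition state lie? The transition state lies at 51% of the stretch of the path in which the bonds change. Judged by how far the bond changes have come at the transition state, 54% on average (under 40% early, over 60% late), the transition state is central; the per cent of the stretch says where it lies on the way, which is another measure.

How high does that saddle point stand? The calculation finds a barrier in electronic energy above the minimum at the reactant end of the path at B3LYP-D3(BJ)/def2-SVP in the gas phase that comes to 25.7 kcal/mol. Beside it we write a barrier in electronic energy above the minimum at the reactant end of the path at ωB97M-V/def2-TZVP//B3LYP-D3(BJ)/def2-SVP in the gas phase that comes to 28.2 kcal/mol.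

Now the two drawn bonds. Do N2-C9 and N7-C6 change together, or one after the other? Along the path N2-C9 lags behind N7-C6. On the computed path, N7-C6 reaches half of its change at 36% of the stretch of the path in which the bonds change, and N2-C9 reaches half of its change at 62% of that stretch. The path runs in one stage.

Which of the two has come further at the saddle point itself? At the transition state, N7-C6 is further along than N2-C9.

We go back to our two pairs, N2 with C9 and N7 with C6. Next on the computed path, 97% into the stretch of the path in which the bonds change, the electronic energy at B3LYP-D3(BJ)/def2-SVP in the gas phase stands at 12.9 kcal/mol above the minimum at the reactant end of the path; N2-C9 is 1.55 Å long (bond order 0.85), N7-C6 is 2.77 Å long (0.03).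

The point at 97% of that stretch is not the path's end: its energy stands 8.6 kcal/mol above the minimum at the product end of the path. For the whole step the calculation gives a reaction energy in electronic energy between the minima at the two ends of the path at B3LYP-D3(BJ)/def2-SVP in the gas phase that comes to 4.3 kcal/mol.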